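How far does the barrier of this ring closure depend on the kind of calculation, and what do I allow for on the next step of its kind?

Let us read the groups off the drawing: `C/[CH:3]=[C:7](C)\[C:5](C)=[C:8](/C)O>>C[CH:3]1[C:7](C)=[C:5](C)[C:8]1(C)O`. The class of this step gathers steps that start from one molecule, drawn from a public data set and recomputed alike, in each of which, as here, a carbon-carbon bond forms, a carbon-carbon single bond becomes a double bond and two carbon-carbon double bonds become single bonds. For the class it counts which bonds change and which of them share an atom, nothing else in the molecule; no member has more than 10 non-hydrogen atoms.

C8 bears a methyl group and a hydroxyl group, and it is double-bonded to C5. C3, at the other end of the chain, bears a methyl group and a hydrogen, and it is double-bonded to C7. C5 and C7, the two inner carbons, bear one methyl group each and are joined by a single bond. The reactant is an open-chain dienol with the hydroxyl group on a chain end. In the step the two chain ends join and C8-C3 forms. C8-C5 drops to a single bond, C7-C3 drops to a single bond, and C5-C7 rises to a double bond. At the saddle point the reacting atoms form a ring of four atoms. The product is a cyclobutene: the new ring of four carbons has C5-C7 as its double bond, with a methyl group and a hydrogen on C3 and a methyl group and a hydroxyl group on C8.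

Barriers from the minimum at the reactant end of the path, in electronic energy, in the gas phase, on geometries optimised at B3LYP-D3(BJ)/def2-SVP. This step's barrier is 39.2 kcal/mol at B3LYP/def2-SVP and 39.0 kcal/mol at B3LYP-D3(BJ)/def2-SVP: it moves by -0.2 kcal/mol. The 388 steps of its class computed alike show -0.5 kcal/mol in the median for that change, eight of ten between -1.2 kcal/mol and +0.1 kcal/mol: this step lies inside that span. In the median the class hardly moves, by -0.5 kcal/mol: what matters is the allowance; for a next step computed alike expect the barrier at B3LYP-D3(BJ)/def2-SVP within 0.7 kcal/mol of its barrier at B3LYP/def2-SVP plus the class's median: it held in eight of ten or more of these steps. This step's own barriers, 39.2 kcal/mol at B3LYP/def2-SVP and 39.0 kcal/mol at B3LYP-D3(BJ)/def2-SVP, differ by 0.2 kcal/mol; with the median added the sum reads 38.7 kcal/mol and misses by 0.3 kcal/mol: within the allowance; on this step the median added makes the miss larger, not smaller. This step is itself among the 388 steps counted.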